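Question: for the step `C/[CH:4]=[CH:3]\O.N[CH:7]([NH2:2])[CH3:1]>>[H]/[N:2]=[CH:7]/N.C[CH:4]([CH2:3]O)[CH3:1]`, what do the barrier and the transition state look like when judged from the structures alone, and what does the calculation give?

On seeing the structures, the forecaster thought of a group transfer through a ring of six atoms. The drawn structures show what has to change. In the reactant `N[CH:7]([NH2:2])[CH3:1]`, C1 is the methyl carbon on C7, and H2 sits on N2. In the reactant `C/[CH:4]=[CH:3]\O`, C3 carries the hydroxyl group and is double-bonded to C4. C1-C4 forms and H2-C3 forms. C7-C1 breaks and N2-H2 breaks. The products are `[H]/[N:2]=[CH:7]/N` and `C[CH:4]([CH2:3]O)[CH3:1]`.

The forecaster reasoned that handing a methyl group from one carbon to another would be very demanding. It reasoned that the methyl carbon would have to take up a nearly five-coordinate arrangement with poor overlap to both of its carbon neighbours. The barrier should therefore stand well above that of a double hydrogen transfer. The forecaster thought that the amino group remaining on the donor carbon would help the methyl group to leave, and it reasoned that lone-pair donation from both nitrogens would weaken that bond. The forecaster argued that the enol carbon remote from the hydroxyl group would be the nucleophilic end and would suit a methyl group leaving with some cationic character. The other enol carbon was expected to be a poor partner for a proton-like hydrogen, and the forecaster concluded that this mismatch would keep the barrier high. The forecaster judged that the intrinsic barrier would be so large that the reaction energy could do little to shift the transition state, so it expected a central one. At the transition state the methyl group was expected to be well detached from its old carbon. The hydrogen was expected to be partly on nitrogen, with its new bond to carbon only partly made.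

The energies are electronic energies at B3LYP-D3/TZVP in the gas phase, each side as the set optimised it, each molecule on its own: the energies and the saddle point come from the RGD1 data set, which assigned the saddle point to this reaction with a trained classifier and reports no path followed from it at a DFT level. Ours are the bond orders (Wiberg, IAO basis) and the IAO charges, at B3LYP-D3(BJ)/def2-SVP on the set's geometries.

The methyl carbon comes up for inspection at the outgoing bond, and the optimised saddle point has C7-C1 measuring 2.64 Å at the transition state. The forecast of 2.20 Å for C7-C1 is 0.44 Å shorter than the calculated value. The same bond shows a C7-C1 bond order of 0.18, and its new counterpart shows a C1-C4 bond order of 0.45. Next comes the hydrogen, where the geometry has H2-C3 measuring 1.82 Å. On this contact, the forecast of 1.50 Å for H2-C3 is 0.32 Å shorter than the calculated value. The bond from which the hydrogen comes appears with N2-H2 measuring 1.07 Å.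

How far has each bond come? For the methyl group, C7-C1 has made 82% of its change in bond order, and C1-C4 has made 44% of its change in bond order. For the hydrogen, N2-H2 has made 20% of its change in bond order, and H2-C3 has made 15% of its change in bond order. Over all four bonds, on average the four forming and breaking bonds stand at 40% of their change in bond order. As to where the saddle point lies between the two sides, the blind forecast that the transition state would be central holds: the saddle point is central.

The energies remain. The calculation finds a reaction energy that comes to -10.1 kcal/mol. For the back reaction there is an 86.8 kcal/mol reverse barrier above the separate products. In the forward direction the result is a 76.7 kcal/mol barrier above the separate reactants. The blind forecast of 85.0 kcal/mol for the barrier lies 8.3 kcal/mol over the calculated value.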